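A fluorine on one side and a methoxy group on the other are what stand out in the step `CO[C:5](C(=[OH+])[C:1](F)=[CH2:3])=[CH2:4]>>CO[C:5]1=C(O)[C+:1](F)[CH2:3][CH2:4]1`. The step drawn here, read from left to right, is a Nazarov cyclisation.

The reactant is an open chain of five carbons, running C4, C5, a middle carbon, C1, C3. The middle carbon bears a doubly bonded oxygen with a proton on it, and that oxygen carries the formal positive charge. On each side of the middle carbon stands a carbon-carbon double bond. C1 carries the fluorine and is double-bonded to the methylene end C3. C5 carries the methoxy group, attached through its oxygen, and is double-bonded to the methylene end C4. C3 and C4 each bear two hydrogens and no other group. The fluorine and the methoxy group therefore sit one bond away from the two chain ends, and both are attached to carbons bonded to the middle carbon.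

The new bond is C3-C4, which joins the two methylene ends. C3-C1 drops to a single bond. C5-C4 drops to a single bond.

The product `CO[C:5]1=C(O)[C+:1](F)[CH2:3][CH2:4]1` holds a five-membered ring. Its oxygen on the former middle carbon is now a hydroxyl group, and that carbon has a new double bond to C5, which keeps the methoxy group. The formal positive charge now stands on C1, beside the fluorine.

Both barriers count from the reactant at its lowest located minimum, at B3LYP-D3(BJ)/def2-SVP in the gas phase, with geometries and harmonic frequencies of that level; in this class one molecule passes through the saddle point. Vibrations keep half a quantum each even at absolute zero: the zero-point energy; its change on the way to the saddle point goes into the barrier. 21.1 kcal/mol in electronic energy, 20.7 kcal/mol with zero-point energy: a correction of -0.4 kcal/mol. In the 133 reactions counted for this class the median correction is -0.8 kcal/mol, four in five from -1.0 kcal/mol to -0.5 kcal/mol. What to try on a further reaction of the class: take off 0.8 kcal/mol, allow a margin of 0.3 kcal/mol; at least four cases in five stayed inside that. Here: 20.3 kcal/mol with the median correction, 20.7 kcal/mol by the calculation: 0.4 kcal/mol apart, outside the margin.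

How often such an estimate holds was counted on some computed cases of the class; for further cases it may hold less often.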